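What changes between which atoms in `FC=[C:3]=[O:9].O=[C:5]=[CH:1]C(F)(F)F>>O=[C:5]1[O:9]/[C:3](=C\F)[C@H:1]1C(F)(F)F`, and how high is the barrier of this step? The step drawn here, read from left to right, is a [2+2] cycloaddition of two ketenes to a 4-alkylidene beta-lactone (the diketene type). Two bonds have to be made, C1-C3 and C5-O9, and two double bonds have to give way: C1-C5 drops to a single bond, and C3-O9 drops to a single bond. The bonds to be made join atoms of different molecules, while each bond that drops to a single bond lies within one molecule.

One ketene is `FC=[C:3]=[O:9]`. Its central carbon, C3, is doubly bonded to O9 and doubly bonded to a terminal carbon that bears one fluorine and one hydrogen. The other ketene is `O=[C:5]=[CH:1]C(F)(F)F`. Its central carbon, C5, is doubly bonded to an oxygen atom outside the changing bonds and doubly bonded to C1, and C1 bears one hydrogen and the trifluoromethyl group.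

The product, `O=[C:5]1[O:9]/[C:3](=C\F)[C@H:1]1C(F)(F)F`, holds a new four-membered ring of C1, C3, O9 and C5, closed by C1-C3 and C5-O9. C5 now bears a carbonyl oxygen outside the ring, with O9 and C1 as its ring neighbours. C5 and O9 are now part of a lactone group. C3 bears O9 and C1 in the ring, and its double bond to the fluorine-bearing carbon now stands outside the ring. C1 bears its hydrogen and the trifluoromethyl group, and as drawn it is a stereocentre between C3 and C5.

Gas phase, electronic energies, barriers from the separated molecules; the geometries come from B3LYP-D3(BJ)/def2-SVP. At M06-2X/def2-TZVP this step's barrier is 19.0 kcal/mol, at ωB97M-V/def2-TZVP 18.5 kcal/mol: a move by -0.5 kcal/mol. Its class, 266 steps computed alike, has a median of -0.9 kcal/mol for that change, with eight of ten from -1.8 kcal/mol to -0.3 kcal/mol: this step lies inside that span. For a next step of this class computed alike: add the class's median to the barrier at M06-2X/def2-TZVP and allow for 0.9 kcal/mol: so near the sum came to the barrier at ωB97M-V/def2-TZVP in eight of ten or more of these steps. On this step itself 19.0 kcal/mol with the median added gives 18.1 kcal/mol, 0.4 kcal/mol from the 18.5 kcal/mol at ωB97M-V/def2-TZVP: within that allowance.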